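Look at what sits on the reacting atoms in this reaction: `O=[N+]([O-])c1cccc(/[CH:7]=[CH:8]/[CH2:2][S:1][C:5]#[N:4])c1>>O=[N+]([O-])c1cccc([C@@H:7]([N:4]=[C:5]=[S:1])[CH:8]=[CH2:2])c1`. On the left, C7 carries an aryl ring with a nitro group, and C7 is double-bonded to C8. C8 is bonded to the methylene carbon C2, and C2 holds S1, which is bonded to the cyano group made of C5 and N4. On the right, C7 still holds the aryl ring, but it now also holds N4, and the double bond stands at the end of the chain, between C8 and C2.

The step drawn here, read from left to right, is a [3,3]-sigmatropic rearrangement of an allylic cyanate or thiocyanate to an isocyanate or isothiocyanate.

So which bonds have to change? N4-C7 forms and S1-C2 breaks. In the drawing, C8-C7 drops to a single bond, N4-C5 drops from a triple to a double bond, and C2-C8 and S1-C5 each rise to a double bond. The atoms S1, C2, C8, C7, N4 and C5 make up the ring of six atoms at the transition state.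

What would you expect from the structures alone? The forecaster reasoned that the conjugation between the aryl ring and C7-C8 would be lost in the product. That loss should push the barrier upward. The forecaster judged S1-C2 to be a weak bond that should stretch considerably at the saddle point. N4-C7 should still be long there. The forecaster concluded that S1-C2 would be further along than N4-C7.

Now go to the saddle point. The optimised structure has lengths of 2.10 Å for N4-C7 and 2.80 Å for S1-C2 at the transition state. On the forming bond, the forecast of 2.15 Å for N4-C7 came out 0.05 Å too long, which counts as a hit. The forecast of 2.45 Å for S1-C2 came out 0.35 Å too short. For scale, take S1-C2 measuring 1.88 Å at the reactant end of the path and N4-C7 measuring 1.44 Å at the product end of the path.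

How far has each bond come? A word on the measures comes in here: bond orders are Wiberg bond orders in the IAO basis and charges are IAO charges, at B3LYP-D3(BJ)/def2-SVP. At the saddle point you find a bond order of 0.33 for N4-C7 at the transition state and a bond order of 0.21 for S1-C2. N4-C7 stands at 33% of its change in bond order, and S1-C2 stands at 77% of its change in bond order. Along the path N4-C7 lags behind S1-C2. Concerning the sequence of the two bonds, the blind forecast that S1-C2 would be further along than N4-C7 at the transition state holds: at the transition state, S1-C2 is further along than N4-C7.

Where does the saddle point lie between the two ends? On average the two forming and breaking bonds stand at 55% of their change in bond order at the transition state, and the saddle point is central. The carbon chain at that point shows a bond order of 1.65 for C2-C8 at the transition state and a bond order of 1.30 for C8-C7. The path runs in one stage.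

And the sulfur atom? Set S1 with a charge of 0.23 e at the reactant end of the path beside S1 with a charge of -0.02 e at the transition state.

How high is the climb? What follows is electronic energy at ωB97M-V/def2-TZVP on geometries from B3LYP-D3(BJ)/def2-SVP in the gas phase, with each barrier counted from the minimum at the reactant end of the path, wherever nothing else is named. The calculation gives a 27.1 kcal/mol barrier in electronic energy above the minimum at the reactant end of the path at ωB97M-V/def2-TZVP//B3LYP-D3(BJ)/def2-SVP in the gas phase. The blind forecast of 28.0 kcal/mol for the barrier in electronic energy above the minimum at the reactant end of the path at ωB97M-V/def2-TZVP//B3LYP-D3(BJ)/def2-SVP in the gas phase came out 0.9 kcal/mol too high, which counts as a hit.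

Where does the step end? It closes with a 0.3 kcal/mol reaction energy in electronic energy between the minima at the two ends of the path at ωB97M-V/def2-TZVP//B3LYP-D3(BJ)/def2-SVP in the gas phase.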